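On any drawing I look at what hangs on the reacting atoms. In `COC[C:5]#[N+:1][CH-:9]/[CH:6]=[CH:8]\[CH3:3]>>COC/[CH:5]=[N:1]/[CH:9]=[CH:6]\[CH:8]=[CH2:3]`, C5 carries a methoxymethyl group and is triple-bonded to the positively charged N1, and N1 is joined to C9, the negatively charged carbon with one hydrogen. C3, the methyl carbon, hangs on C8, and C6 links C8 to C9. As drawn, from left to right, this step is a [1,6] shift of hydrogen from a methyl group, cis to the dipole on the far carbon of the vinyl group, to the nitrile carbon of a C-vinyl nitrile ylide, giving a 2-azatriene. In the ylide H3 sits on C3, and it passes to C5: the H3-C3 bond breaks and the H3-C5 bond forms. The C3-C8 bond rises to a double bond, which makes C3 a methylene end. The C8-C6 bond drops to a single bond, and the C6-C9 bond rises to a double bond. In the azatriene, C5 carries the former H3 and the methoxymethyl group, with a double bond to nitrogen. N1 and C9 are formally neutral in the product. Nothing was optimised in a solvent model: the gas-phase geometries are kept, and the energy in such a model is computed on them as they are; barriers are heights above the reactant at its lowest located minimum; the level is B3LYP-D3(BJ)/def2-SVP throughout, and the kind of energy is electronic. This step has a barrier of 12.4 kcal/mol in the gas phase and one of 13.0 kcal/mol in a conductor-like polarizable continuum model of toluene, and the shift is +0.6 kcal/mol. Taking the 166 counted steps of the class together, the shifts centre on a median of +0.6 kcal/mol, with eight of ten inside +0.4 kcal/mol to +0.8 kcal/mol; this step is not one of the counted; it lies within that span. For a further step that belongs to this class, to get the barrier in the conductor-like model of toluene, add 0.6 kcal/mol to the one in the gas phase, the margin being 0.2 kcal/mol, the span's greatest distance from the median; no error of a continuum model is in that margin, only the spread of the shift. For the step at hand, 12.4 kcal/mol plus 0.6 kcal/mol gives 13.0 kcal/mol, the very value computed in the conductor-like model of toluene, to the tenth; without the 0.6 kcal/mol of the rule the gap is 0.6 kcal/mol.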